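`CC(C)OC[CH2:6][C:1](=O)[CH:8]=[N+:4]=[N-:2]`

As drawn, the carbonyl carbon C1 stands between two carbon neighbours: on one side the methylene carbon C6, on the other the diazo carbon C8. C8 carries one hydrogen and is joined to N4, which bears the formal positive charge; N4 is joined in turn to the terminal atom N2, which bears the formal negative charge. C6 carries two hydrogens and is bonded to a second methylene carbon. That carbon is attached to an ether oxygen, and the oxygen carries an isopropyl group. The reactant is therefore an open-chain ketone with a diazo carbon on one side of its carbonyl group and an isopropoxyethyl chain on the other, `CC(C)OCCC(=O)C=[N+]=[N-]`, or with its reacting atoms labelled, `CC(C)OC[CH2:6][C:1](=O)[CH:8]=[N+:4]=[N-:2]`.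

The whole change is written `CC(C)OC[CH2:6][C:1](=O)[CH:8]=[N+:4]=[N-:2]>>CC(C)OC[CH2:6][CH:8]=[C:1]=O.[N:4]#[N:2]`. C8-N4 breaks, and the two nitrogen atoms leave as dinitrogen, `[N:4]#[N:2]`, with N4-N2 rising to a triple bond. In the same step C6-C1 breaks and C6-C8 forms, which carries the chain from C1 over to C8. C1-C8 rises to a double bond. The organic product is the ketene `CC(C)OCCC=C=O`, with labels `CC(C)OC[CH2:6][CH:8]=[C:1]=O`. In it C1 holds the oxygen of the former carbonyl group and is doubly bonded to C8. C8 keeps its hydrogen and now bears C6. The second methylene carbon, the ether oxygen and the isopropyl group stand in the product exactly as they stand in the reactant, still attached through C6. Neither product carries a formal charge as drawn.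

For this reaction's class there is a card, counted over 56 reactions that we computed ourselves; as drawn, each is a Wolff rearrangement, and each has a path that joins its two ends; all of them start from a diazoketone in which a primary carbon shifts (Wolff). Energies are electronic energies at ωB97M-V/def2-TZVP//B3LYP-D3(BJ)/def2-SVP in the gas phase; a barrier counts from the minimum at the reactant end of the path. On the card the middle eight tenths of the barriers run from 33.0 kcal/mol to 36.1 kcal/mol, around a median of 34.0 kcal/mol. Tried on its own members, each left out in turn, the median of the others misses the calculated barrier by 1.0 kcal/mol on the mean; 88% of these estimates lie within two kcal/mol. Left out in its turn, this reaction is given 34.0 kcal/mol. The calculation gives a barrier of 32.9 kcal/mol. That lies at the lower edge of the span of the card's middle eight tenths. The estimate is 1.1 kcal/mol too high; this miss is about as large as the card's mean error, 1.0 kcal/mol. At the saddle point, for C6-C8 the card's middle eight tenths run from 2.20 Å to 2.24 Å, the card's estimate is 2.22 Å, the calculated length 2.23 Å; for C6-C1 the card's middle eight tenths run from 1.59 Å to 1.64 Å, the card's estimate is 1.60 Å, the calculated length 1.59 Å; for C8-N4 the card's middle eight tenths run from 2.11 Å to 2.23 Å, the card's estimate is 2.19 Å, the calculated length 2.20 Å. Judged by how far the bond changes have come, the transition state is early.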